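In `Cc1ccc(S[C:4]([O:2][CH2:3][CH:9]=[CH2:5])=[S:6])cc1>>Cc1ccc(S[C:4](=[O:2])[S:6][CH2:5][CH:9]=[CH2:3])cc1`, the bond to be made is S6-C5, between the thiocarbonyl sulfur and the methylene end of the allyl chain, and the bond to be broken is O2-C3, between the oxygen and the methylene carbon that ties the chain to it. The reactant is built around C4, a thiocarbonyl carbon: it carries S6 by a double bond, O2 by a single bond, and a second sulfur atom that bears a para-methylphenyl ring. The allyl chain on O2 runs from C3 to C9 and on to C5, with a double bond between C9 and C5; C3 and C5 each bear two hydrogens and C9 bears one. In the same step, C4-O2 rises to a double bond and S6-C4 drops to a single bond, while C3-C9 rises to a double bond and C9-C5 drops to a single bond. At the saddle point, the reacting atoms form a ring of six atoms in the boat shape. In the product, C4 is a carbonyl carbon bearing two sulfur atoms, and C3 is the new methylene end of the chain.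

33 reactions that we have computed ourselves make up a card (the numbers of one class's reactions, counted together) of this reaction's class: each is, as drawn, a [3,3] rearrangement of an O-allylic thiono compound to the S-allylic thiolo compound, drawn as one step; these reactions all start from an O-allyl xanthate whose allyl part bears no group; where a reaction has more than one path, the card counts the one that passes through a boat-shaped saddle point. The setting: electronic energy, ωB97M-V/def2-TZVP//B3LYP-D3(BJ)/def2-SVP, the gas phase; a barrier is measured from the minimum at the reactant end of the path. Half of the card's barriers lie under 30.0 kcal/mol, half over it; the middle eight tenths reach from 27.8 kcal/mol to 31.2 kcal/mol. For a member left out, the estimate by the others' median lies 1.2 kcal/mol from its calculated barrier on the mean; it comes within two kcal/mol for 85% of the members. The card's estimate for this reaction, made without it, comes to 29.7 kcal/mol. The calculation on this reaction itself puts the barrier at 30.5 kcal/mol. Of the card's barriers eight in ten fill a range, and this one lies inside it. The estimate is 0.8 kcal/mol too low; this miss is smaller than the card's mean error, 1.2 kcal/mol. At the saddle point, eight of ten of the card's reactions show S6-C5 at 2.58 Å to 2.69 Å; estimate 2.61 Å, calculation 2.59 Å; eight of ten of the card's reactions show O2-C3 at 1.90 Å to 1.93 Å; estimate 1.91 Å, calculation 1.89 Å.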